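The ring of atoms in which the bonds change lies in this step, as drawn: `CC[N+:1](=[CH2:5])[O-:8].C[C:7]#[C:4]c1ncco1>>CC[N:1]1[CH2:5][C:7](C)=[C:4](c2ncco2)[O:8]1`. At the saddle point the reacting atoms form a ring of five atoms: N1, C5, C7, C4 and O8.

What do these atoms bring to the step? On the left, N1 carries an ethyl group and a positive formal charge, and it has a double bond to the methylene end C5. O8 sits on N1 and carries a negative formal charge. In the other molecule, C7 and C4 share a triple bond; C7 bears a methyl group and C4 bears an oxazole ring.

What must change between the two sides? Two bonds form: C5-C7 and O8-C4. C5-N1 drops to a single bond and C7-C4 drops to a double bond. The product is a five-membered ring in which N1 stays bonded to O8, with the methyl group on C7 and the oxazole ring on C4.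

The step drawn here, read from left to right, is a 1,3-dipolar cycloaddition of a nitrone to an alkyne.

Where do the energies come from? The saddle point and the minima on both sides were optimised at B3LYP-D3(BJ)/def2-SVP in the gas phase, and every other level is a single point on those geometries. Here the level is B3LYP-D3(BJ)/def2-SVP in the gas phase, energies are told in electronic energy and a barrier is measured from the complex of the two partners, save where something else is named.

Three questions stay open. How far does each single point shift the barrier? In which direction does each shift go? What reaction energy does each level give for the two ends of the path?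

Begin with the shifts. Going from B3LYP-D3(BJ)/def2-SVP to B3LYP/6-31G(d)//B3LYP-D3(BJ)/def2-SVP, in electronic energy in the gas phase, moves the barrier, counted from the complex of the two partners, by 0.8 kcal/mol: the two values count as about the same. The next single point keeps that basis set. Going from B3LYP-D3(BJ)/def2-SVP to B3LYP-D3(BJ)/6-31G(d)//B3LYP-D3(BJ)/def2-SVP, in electronic energy in the gas phase, lowers the barrier, counted from the complex of the two partners, by 1.2 kcal/mol. Two single points then share one functional and differ in basis set. Going from B3LYP-D3(BJ)/def2-SVP to M06-2X/6-311+G(d,p)//B3LYP-D3(BJ)/def2-SVP, in electronic energy in the gas phase, raises the barrier, counted from the complex of the two partners, by 4.2 kcal/mol. For the other basis set, going from B3LYP-D3(BJ)/def2-SVP to M06-2X/6-31G(d)//B3LYP-D3(BJ)/def2-SVP, in electronic energy in the gas phase, raises the barrier, counted from the complex of the two partners, by 2.0 kcal/mol. The final single point returns to the basis set of the optimisation. Going from B3LYP-D3(BJ)/def2-SVP to PBE0-D3(BJ)/def2-SVP//B3LYP-D3(BJ)/def2-SVP, in electronic energy in the gas phase, lowers the barrier, counted from the complex of the two partners, by 2.0 kcal/mol.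

Now the barriers themselves, in the same sequence. The barrier in electronic energy above the complex of the two partners in the gas phase, always with the saddle point and the minima on both sides as optimised at B3LYP-D3(BJ)/def2-SVP, comes to 15.1 kcal/mol at B3LYP-D3(BJ)/def2-SVP, 15.9 kcal/mol at B3LYP/6-31G(d), 13.9 kcal/mol at B3LYP-D3(BJ)/6-31G(d), 19.3 kcal/mol at M06-2X/6-311+G(d,p), 17.1 kcal/mol at M06-2X/6-31G(d) and 13.1 kcal/mol at PBE0-D3(BJ)/def2-SVP.

The last question concerns the energy between the two ends of the path. The calculation arrives at a -41.6 kcal/mol reaction energy between the minima at the two ends of the path, in electronic energy at B3LYP-D3(BJ)/def2-SVP in the gas phase. Next in the sequence stands a -42.3 kcal/mol reaction energy between the minima at the two ends of the path, in electronic energy at B3LYP/6-31G(d)//B3LYP-D3(BJ)/def2-SVP in the gas phase. Then comes a -44.0 kcal/mol reaction energy between the minima at the two ends of the path, in electronic energy at B3LYP-D3(BJ)/6-31G(d)//B3LYP-D3(BJ)/def2-SVP in the gas phase. The following single point yields a -42.5 kcal/mol reaction energy between the minima at the two ends of the path, in electronic energy at M06-2X/6-311+G(d,p)//B3LYP-D3(BJ)/def2-SVP in the gas phase. Its neighbour yields a -49.1 kcal/mol reaction energy between the minima at the two ends of the path, in electronic energy at M06-2X/6-31G(d)//B3LYP-D3(BJ)/def2-SVP in the gas phase. The sequence closes with a -49.9 kcal/mol reaction energy between the minima at the two ends of the path, in electronic energy at PBE0-D3(BJ)/def2-SVP//B3LYP-D3(BJ)/def2-SVP in the gas phase.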